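In which orientation does the azide add across the double bond of the ring alkene with the smaller barrier, and how do the two transition states differ?

Both paths start from the azide `Fc1c(F)c(F)c([N:3]=[N+:4]=[N-:8])c(F)c1F` and the ring alkene `C1C[CH:5]=[CH:1]O1`. The azide carries a pentafluorophenyl group on N3; N4 is the middle atom of the nitrogen chain and N8 its terminal atom. In the alkene, C1 is bonded to the ring oxygen and C5 to a ring methylene group. On either path, two new bonds form between the ends of the nitrogen chain and the two alkene carbons. A new five-membered ring closes, and it shares C1-C5 with the oxygen ring. C1-C5 drops to a single bond, and N3-N4 drops to a single bond.

The paths differ in which nitrogen goes to which carbon. Path 2 runs `Fc1c(F)c(F)c([N:3]=[N+:4]=[N-:8])c(F)c1F.C1C[CH:5]=[CH:1]O1>>Fc1c(F)c(F)c([N:3]2[N:4]=[N:8][C@H:5]3CCO[C@@H:1]23)c(F)c1F`. Here N3-C1 forms and N8-C5 forms, and the nitrogen bearing the aryl group ends up on the carbon next to the ring oxygen. Path 1 runs `Fc1c(F)c(F)c([N:3]=[N+:4]=[N-:8])c(F)c1F.C1C[CH:5]=[CH:1]O1>>Fc1c(F)c(F)c([N:3]2[N:4]=[N:8][C@@H:1]3OCC[C@H:5]23)c(F)c1F`. Here N3-C5 forms and N8-C1 forms, and the nitrogen bearing the aryl group ends up on the carbon next to the ring methylene group.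

Three things are open. What do the forming bonds look like at each transition state? How high is each barrier? In what respects do the two saddle points differ?

Take path 2, where the reacting atoms form a ring of five atoms at the transition state. In the optimised structure, N3-C1 at the transition state of path 2, 2.36 Å, is longer than N8-C5, 2.10 Å. Progress along the path is counted here through the forming bonds, and by bond order is meant the Wiberg bond order in the IAO basis, at B3LYP-D3(BJ)/def2-SVP. For this saddle point, the two forming bonds have made 29% of their change in bond order on average at the transition state of path 2.

Path 1 also has a ring of five reacting atoms at its transition state. The optimised geometry gives this picture of the two new contacts: N3-C5 at the transition state of path 1, 2.18 Å, and N8-C1, 2.15 Å, are about the same. Turning to bond order on this path, the two forming bonds have made 33% of their change in bond order on average at the transition state of path 1.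

Now the energies. Throughout, energies are given in electronic energy at ωB97M-V/def2-TZVP//B3LYP-D3(BJ)/def2-SVP in the gas phase and a barrier is counted from the separated molecules, unless something else is named. How high is each barrier? In the calculation, from path 1 to path 2 the barrier in electronic energy above the separated molecules at ωB97M-V/def2-TZVP//B3LYP-D3(BJ)/def2-SVP in the gas phase goes down by 4.8 kcal/mol, from 17.8 kcal/mol to 13.0 kcal/mol. On these barriers, path 2 is favoured over path 1, of the paths computed.

What distinguishes the two saddle points? One question is how evenly the pair of new bonds develops on each path, and here the synchronicity at the transition state of path 2, 0.70, is smaller than that at the transition state of path 1, 0.94. Looking at the two bonds of path 2 one by one, at the transition state of path 2, N3-C1 is less advanced than N8-C5. A second question is how far the pair has come on average: the mean share of their change in bond order that the two forming bonds have made at the transition state of path 1, 33%, and that at the transition state of path 2, 29%, are about the same. A third is where each saddle point lies between its starting molecules and its product, and the computed answer is that the transition state is early in both paths.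

How do the two products compare in energy with the starting molecules? For the two sides of each reaction, the reaction energy in electronic energy between the separate, relaxed molecules of the two sides at ωB97M-V/def2-TZVP//B3LYP-D3(BJ)/def2-SVP in the gas phase on path 2, -38.2 kcal/mol, is lower than that on path 1, -34.3 kcal/mol. One pair of barriers remains: the barrier in electronic energy above the separated molecules at B3LYP-D3(BJ)/def2-SVP in the gas phase on path 2, 6.1 kcal/mol, is lower than that on path 1, 11.1 kcal/mol.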